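The forecaster's first thought on seeing `F[C:4]([CH:9]=[CH2:7])=[CH2:2].c1cc(C[CH:1]=[O:8])co1>>F[C:4]1=[CH:9][CH2:7][C@H:1](Cc2ccoc2)[O:8][CH2:2]1` was that a plain aldehyde with nothing to activate its carbonyl would be a poor partner for the diene. The step drawn here, read from left to right, is a hetero-Diels-Alder reaction of a diene with a heterodienophile. Partner A is `[CH2:7]=[CH:9][C:4](=[CH2:2])F`, which bears C2, C4, C7 and C9, and partner B is `[O:8]=[CH:1]Cc1ccoc1`, which bears C1 and O8.

What can be read from the drawing alone? C7 must bond to the carbonyl carbon C1 and C2 to the carbonyl oxygen O8, so two bonds form and a ring of six atoms closes. C1-O8 drops to a single bond, C7-C9 and C4-C2 each drop to a single bond, and C9-C4 rises to a double bond. The fluorine stays on C4, and the side chain with the furan ring stays on C1.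

The rest of the forecast went beyond the drawing. From that first thought the forecaster expected a high barrier. The forecaster reasoned that the gain in bonding at the oxygen end would lag. It reasoned that the fluorine on C4 would make the diene slightly more nucleophilic. It reasoned that the carbonyl carbon C1 would be the electrophilic site. The forecaster expected C7-C1 to be substantially formed at the transition state, and that C2-O8 would still be long and weak. The forecaster pictured a transition state that would be central once the two forming bonds were averaged.

Each of these claims needs its own test, and the plainest test comes from geometry. How far apart do the reacting atoms stand at the top of the path? The carbon-carbon bond comes to C7-C1 measuring 1.53 Å at the product end of the path, and on the way there the path shows C7-C1 measuring 2.00 Å at the transition state. The forecast of 2.05 Å for C7-C1 proved 0.05 Å too long, which counts as a hit.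

What of the oxygen end? In the finished ring the calculation has C2-O8 measuring 1.41 Å at the product end of the path, and on the way there it has C2-O8 measuring 2.04 Å at the transition state. The forecast of 2.45 Å for C2-O8 proved 0.41 Å too long.

Two distances leave open how much bond is present at those distances, and a sceptic wants that stated separately. Bond orders are Wiberg bond orders in the IAO basis and charges are IAO charges, at B3LYP-D3(BJ)/def2-SVP. The two forming bonds carry a C7-C1 bond order of 0.49 at the transition state and a C2-O8 bond order of 0.37. The old carbonyl bond stands at a C1-O8 bond order of 1.42. Along the diene chain the calculation has a C7-C9 bond order of 1.38, a C4-C2 bond order of 1.43 and a C9-C4 bond order of 1.39.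

How far has each new bond come on its own scale? C7-C1 stands at 50% of its change in bond order, and C2-O8 stands at 37% of its change in bond order. The overall position of the transition state needs one figure for both. On average the two forming bonds stand at 43% of their change in bond order. The blind forecast that the transition state would be central holds: the transition state is central.

Is there any stopping place between the two ends? The path has a single stage.

Does charge pass between the molecules, and in which direction? Partner A has given up 0.19 e of charge at the transition state, and partner B has taken up 0.19 e of charge at the transition state. Single atoms can be checked against their starting values. The diene terminus that meets oxygen has -0.35 e on C2 at the reactant end of the path and then -0.18 e on C2 at the transition state. The carbonyl carbon has 0.28 e on C1 at the reactant end of the path and then 0.17 e on C1 at the transition state. The carbonyl oxygen carries -0.39 e on O8 at the reactant end of the path and then -0.44 e on O8 at the transition state.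

Any talk of cost needs a stated footing: unless something else is named, barriers are counted from the separated molecules and given in free energy (low modes after Grimme, 1 atm), in the gas phase, at PBE0-D3(BJ)/def2-SVP//B3LYP-D3(BJ)/def2-SVP. Which pair of frontier orbitals lies nearer in energy? The gap from the HOMO of partner A to the LUMO of partner B at B3LYP-D3(BJ)/def2-SVP, 5.8 eV, is larger than the gap from the HOMO of partner B to the LUMO of partner A at B3LYP-D3(BJ)/def2-SVP, 5.2 eV.

What does the step yield between its two ends? The balance comes to a reaction energy that comes to -15.2 kcal/mol between the separate, relaxed molecules of the two sides, in free energy (low modes after Grimme, 1 atm) at PBE0-D3(BJ)/def2-SVP//B3LYP-D3(BJ)/def2-SVP in the gas phase.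

What must be paid to bring each molecule into its shape at the transition state, and what comes back from their contact? The electronic distortion energy of partner B at B3LYP-D3(BJ)/def2-SVP in the gas phase, 16.0 kcal/mol, is smaller than that of partner A, 27.6 kcal/mol. The 27.6 kcal/mol of electronic energy to distort partner A, the 16.0 kcal/mol of electronic energy to distort partner B and the electronic interaction energy of -21.3 kcal/mol between them add up to the barrier of 22.3 kcal/mol in electronic energy above the separated molecules at B3LYP-D3(BJ)/def2-SVP in the gas phase.

One question remains, the height of the climb in free energy. The calculation arrives at a 36.3 kcal/mol barrier above the separated molecules, in free energy (low modes after Grimme, 1 atm) at PBE0-D3(BJ)/def2-SVP//B3LYP-D3(BJ)/def2-SVP in the gas phase. The blind forecast of 34.0 kcal/mol for the barrier in free energy (low modes after Grimme, 1 atm) above the separated molecules at PBE0-D3(BJ)/def2-SVP//B3LYP-D3(BJ)/def2-SVP in the gas phase proved 2.3 kcal/mol too low. For steps of this kind the more reliable ωB97M-V/def2-TZVP puts the reaction energy about 7 kcal/mol higher than PBE0-D3(BJ)/def2-SVP does, which would make it about -8 kcal/mol in free energy for this step. ωB97M-V/def2-TZVP also gives this step an electronic barrier of 28.1 kcal/mol.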